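`CCS/[CH:1]=[CH:7]/[CH:4]=[CH2:5].CO/[CH:8]=[CH:9]/C#N`

Take the ring of six atoms in which the bonds change, C1, C7, C4, C5, C9 and C8, and look at the step as drawn: `CCS/[CH:1]=[CH:7]/[CH:4]=[CH2:5].CO/[CH:8]=[CH:9]/C#N>>CCS[C@@H:1]1[CH:7]=[CH:4][CH2:5][C@H:9](C#N)[C@H:8]1OC`. The step drawn here, read from left to right, is a Diels-Alder reaction. Partner A is `[CH2:5]=[CH:4]/[CH:7]=[CH:1]/SCC`, which bears C1, C4, C5 and C7, and partner B is `CO/[CH:8]=[CH:9]/C#N`, which bears C8 and C9. What can the structures tell us before any number is worth asking for? Two bonds form, C5-C9 and C1-C8. C5-C4, C7-C1 and C9-C8 each drop to a single bond, and C4-C7 rises to a double bond. Now the substituents on the reacting atoms: an ethylthio group stands on C1, a methoxy group on C8 and a cyano group on C9, while C5 is a bare methylene end.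

The path examined here is the endo one, with the cyano group as reference. How long are the two new bonds at the transition state? C5-C9 at the transition state, 2.10 Å, is shorter than C1-C8, 2.32 Å. A length alone is a weak witness, so a second measure is needed. The charges are IAO charges and the bond orders are of Wiberg's kind, in the IAO basis, at B3LYP-D3(BJ)/def2-SVP. How far has each new bond come by that measure? C5-C9 has made 45% of its change in bond order at the transition state, and C1-C8 has made 35% of its change in bond order. The two forming bonds have made 40% of their change in bond order on average. What of the bonds already present, which have to gain or give up order? The same structure carries a C4-C7 bond order of 1.42 and a C7-C1 bond order of 1.45.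

Where, then, does the transition state lie between reactant and product? The saddle point is early. Is there an intermediate to worry about along the way? The path has a single stage.

Which partner supplies electrons, if either does? The gap from the HOMO of partner B to the LUMO of partner A at B3LYP-D3(BJ)/def2-SVP, 5.8 eV, is larger than the gap from the HOMO of partner A to the LUMO of partner B at B3LYP-D3(BJ)/def2-SVP, 4.5 eV. That concerns orbitals, though, and a sceptic also wants to see the charge that has moved. The calculation has a net charge of 0.00 e on partner A at the transition state and a net charge of 0.00 e on partner B at the transition state.

Energy is the last thing to ask about. The setting, unless another is named: electronic energy, ωB97M-V/def2-TZVP//B3LYP-D3(BJ)/def2-SVP, the gas phase, with a barrier measured from the separated molecules. How high is the pass? The calculation finds a barrier that comes to 25.2 kcal/mol above the separated molecules, in electronic energy at ωB97M-V/def2-TZVP//B3LYP-D3(BJ)/def2-SVP in the gas phase. And where does the step end? It ends with a -39.3 kcal/mol reaction energy between the separate, relaxed molecules of the two sides, in electronic energy at ωB97M-V/def2-TZVP//B3LYP-D3(BJ)/def2-SVP in the gas phase.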